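The forecaster could see the two structures, the bonds that change, the level, the medium and what was asked. It could see no number of the calculation: no energy, no length, no charge.

Partner A is `C=[C:6]=[C:8](C)[CH2:3]N`, which bears C3, H3, C6 and C8, and partner B is `[CH2:2]=[NH:7]`, which bears C2 and N7. Partner A carries an amino group and the hydrogen H3 on C3, a methyl group on C8, and two cumulated double bonds with C6 between them. In partner B, C2 and N7 are joined by a double bond. From the drawing, C2-C6 forms, N7-H3 forms and C3-H3 breaks, and the reacting atoms C2, C6, C8, C3, H3 and N7 make a ring of six.

How hard should this step be? The forecaster pictured a concerted ene reaction, with partner A as the ene part and partner B as the enophile. It thought the imine carbon should be electrophilic and its nitrogen a good acceptor of the hydrogen. It expected the amino group on C3 to weaken the C3-H3 bond. It also expected the loss of the cumulated bonds and the gain of conjugation in the product to ease the transition state. Against these the forecaster reasoned that an unactivated ene reaction would still need considerable reorganisation and a tight geometry. The forecaster weighed the two sides to reach its figure for the barrier.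

What should the transition state look like? The forecaster guessed one distance for the forming C2-C6 contact and one for the stretched C3-H3 bond. The forecaster reasoned that the driving force of the step, set against the barrier, should place the transition state centrally between reactant and product.

Where do the reacting atoms stand at the saddle point? The optimised structure has C2-C6 at 2.18 Å at the transition state, and the forecast of 2.15 Å for C2-C6 is 0.03 Å shorter than the calculated value and counts as a hit. The completed bond comes to C2-C6 at 1.52 Å at the product end of the path.

And the hydrogen in transit? Its bond to C3 starts from C3-H3 at 1.10 Å at the reactant end of the path. The saddle point has C3-H3 at 1.33 Å at the transition state. The forecast of 1.32 Å for C3-H3 is 0.01 Å shorter than the calculated value and counts as a hit. On the side of the nitrogen, the computed geometry has N7-H3 at 1.36 Å, next to N7-H3 at 1.02 Å at the product end of the path.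

How much energy does all this cost? Energies are given in electronic energy at ωB97M-V/def2-TZVP//B3LYP-D3(BJ)/def2-SVP in the gas phase, unless something else is named, and a barrier is counted from the complex of the two partners. For the separated molecules, the 34.7 kcal/mol of electronic energy to distort partner A, the 5.9 kcal/mol of electronic energy to distort partner B and the electronic interaction energy of -18.6 kcal/mol between them add up to the barrier of 22.0 kcal/mol in electronic energy above the separated molecules at B3LYP-D3(BJ)/def2-SVP in the gas phase. From the complex, the calculation arrives at a barrier in electronic energy above the complex of the two partners at ωB97M-V/def2-TZVP//B3LYP-D3(BJ)/def2-SVP in the gas phase that comes to 33.7 kcal/mol, and the blind forecast of 24.0 kcal/mol for the barrier in electronic energy above the complex of the two partners at ωB97M-V/def2-TZVP//B3LYP-D3(BJ)/def2-SVP in the gas phase lies 9.7 kcal/mol under the calculated value.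

And the balance of the whole step? The step closes with a reaction energy in electronic energy between the minima at the two ends of the path at ωB97M-V/def2-TZVP//B3LYP-D3(BJ)/def2-SVP in the gas phase that comes to -35.9 kcal/mol.

Which orbitals face each other across the two partners? The frontier levels begin with the HOMO of partner A at -6.3 eV at B3LYP-D3(BJ)/def2-SVP and the LUMO of partner A at 0.5 eV at B3LYP-D3(BJ)/def2-SVP. Opposite them stand the HOMO of partner B at -7.3 eV at B3LYP-D3(BJ)/def2-SVP and the LUMO of partner B at -0.4 eV at B3LYP-D3(BJ)/def2-SVP. The gap from the HOMO of partner B to the LUMO of partner A at B3LYP-D3(BJ)/def2-SVP, 7.8 eV, is larger than the gap from the HOMO of partner A to the LUMO of partner B at B3LYP-D3(BJ)/def2-SVP, 5.9 eV.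

How much charge has moved between the partners at the saddle point? By bond order is meant the Wiberg bond order in the IAO basis, by charge the IAO charge, at B3LYP-D3(BJ)/def2-SVP. Partner A has given up 0.07 e of charge at the transition state, and partner B has taken up 0.07 e of charge at the transition state.

How far have the bonds come? Along the path the bonds change in one stage. C2-C6 stands at 36% of its change in bond order at the transition state, N7-H3 stands at 44% of its change in bond order, and C3-H3 stands at 48% of its change in bond order. At the transition state, C3-H3 and N7-H3 are about equally far along. The three other bonds of the ring show C6-C8 with a bond order of 1.48 at the transition state, C8-C3 with a bond order of 1.25 and C2-N7 with a bond order of 1.53. On average the three forming and breaking bonds stand at 43% of their change in bond order, and the blind forecast that the transition state would be central holds: the transition state is central.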